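`CC[C:8](=O)[O:7]/[C:1](C)=[N:3]/c1ccc(Br)cc1`

How high is the barrier of this step, and how far does that number differ from one level of theory to the next?

In the reactant, C8 is a carbonyl carbon that carries an ethyl group and is bonded to O7. O7 is also bonded to C1, which carries a methyl group and is double-bonded to N3, and N3 carries a phenyl ring with bromine para to it. With its labels, the step reads `CC[C:8](=O)[O:7]/[C:1](C)=[N:3]/c1ccc(Br)cc1>>CC[C:8](=O)[N:3](c1ccc(Br)cc1)[C:1](C)=[O:7]`. Comparing the two sides, the N3-C8 bond forms and the O7-C8 bond breaks. C1-O7 rises to a double bond, and C1-N3 drops to a single bond. The step drawn here, read from left to right, is a Mumm rearrangement.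

The saddle point and the minima on both sides were optimised at B3LYP-D3(BJ)/def2-SVP, and every other level here is a single point on those geometries. How high does the saddle point stand above the reactant, what is the energy of the whole step, and what does each other level give for these two quantities? Unless the sentence names something else, read every energy as electronic energy at B3LYP-D3(BJ)/def2-SVP in the gas phase and every barrier as measured from the reactant at its lowest located minimum. At the level of the geometry, the step has a barrier of 17.5 kcal/mol at B3LYP-D3(BJ)/def2-SVP in the gas phase, in electronic energy, above the reactant at its lowest located minimum. Between its two ends the calculation arrives at a reaction energy of -13.8 kcal/mol at B3LYP-D3(BJ)/def2-SVP in the gas phase, in electronic energy, between the reactant and the product, each at its lowest located minimum.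

What does B3LYP/6-31G(d) give for the same structures? This single point yields a barrier of 19.2 kcal/mol at B3LYP/6-31G(d)//B3LYP-D3(BJ)/def2-SVP in the gas phase, in electronic energy, above the reactant at its lowest located minimum. For the two ends of the step it yields a reaction energy of -9.3 kcal/mol at B3LYP/6-31G(d)//B3LYP-D3(BJ)/def2-SVP in the gas phase, in electronic energy, between the reactant and the product, each at its lowest located minimum. With B3LYP-D3(BJ)/def2-SVP as the reference, B3LYP/6-31G(d)//B3LYP-D3(BJ)/def2-SVP gives a barrier, counted from the reactant at its lowest located minimum, that is 1.7 kcal/mol higher, in electronic energy in the gas phase.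

And what does B3LYP-D3(BJ)/def2-TZVP give? Its single point has a barrier of 17.3 kcal/mol at B3LYP-D3(BJ)/def2-TZVP//B3LYP-D3(BJ)/def2-SVP in the gas phase, in electronic energy, above the reactant at its lowest located minimum. The two ends of the step are separated by a reaction energy of -11.5 kcal/mol at B3LYP-D3(BJ)/def2-TZVP//B3LYP-D3(BJ)/def2-SVP in the gas phase, in electronic energy, between the reactant and the product, each at its lowest located minimum. With B3LYP-D3(BJ)/def2-SVP as the reference, B3LYP-D3(BJ)/def2-TZVP//B3LYP-D3(BJ)/def2-SVP moves the barrier, counted from the reactant at its lowest located minimum, by no more than 0.2 kcal/mol, in electronic energy in the gas phase: the two values count as about the same.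

Two further levels remain, ωB97M-V/def2-TZVP and ωB97X-D/def2-TZVP. The step from O7 to N3 has, in the calculation, a barrier of 20.0 kcal/mol at ωB97M-V/def2-TZVP//B3LYP-D3(BJ)/def2-SVP in the gas phase, in electronic energy, above the reactant at its lowest located minimum. The ends of the step come out with a reaction energy of -11.6 kcal/mol at ωB97M-V/def2-TZVP//B3LYP-D3(BJ)/def2-SVP in the gas phase, in electronic energy, between the reactant and the product, each at its lowest located minimum. With B3LYP-D3(BJ)/def2-SVP as the reference, ωB97M-V/def2-TZVP//B3LYP-D3(BJ)/def2-SVP gives a barrier, counted from the reactant at its lowest located minimum, that is 2.5 kcal/mol higher, in electronic energy in the gas phase.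

The last single point assigns the saddle point a barrier of 19.5 kcal/mol at ωB97X-D/def2-TZVP//B3LYP-D3(BJ)/def2-SVP in the gas phase, in electronic energy, above the reactant at its lowest located minimum. For the ends of the step it assigns a reaction energy of -12.2 kcal/mol at ωB97X-D/def2-TZVP//B3LYP-D3(BJ)/def2-SVP in the gas phase, in electronic energy, between the reactant and the product, each at its lowest located minimum. With B3LYP-D3(BJ)/def2-SVP as the reference, ωB97X-D/def2-TZVP//B3LYP-D3(BJ)/def2-SVP gives a barrier, counted from the reactant at its lowest located minimum, that is 2.0 kcal/mol higher, in electronic energy in the gas phase.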